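What is the barrier of this step, and how far does the number differ from one level of theory to another?

Let us start from the ring of atoms in which the bonds change: the five reacting atoms at the saddle point of `C[CH:7]=[N+:2]=[N-:6].CO/[CH:3]=[CH:5]/C>>CO[C@@H:3]1[N:6]=[N:2][C@H:7](C)[C@H:5]1C`. Walk around them in the drawing. C7 carries a methyl group and is bonded to N2, and N2 is bonded to N6. The other molecule brings two alkene carbons: C3, which bears the methoxy group, and C5, which bears a methyl group. Two bonds form, C7-C5 and N6-C3. C7-N2 drops to a single bond, and so does C5-C3. The step drawn here, read from left to right, is a 1,3-dipolar cycloaddition of a diazo compound to an alkene.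

The saddle point and the minima on both sides were optimised at B3LYP-D3(BJ)/def2-SVP, the geometry's own level. Every other level in this answer is a single point on those geometries. Your question now splits in two. What does going from the geometry's own level to each other level do to the barrier? And what barrier does each level then give? One convention is needed for the numbers: unless the sentence names something else, read every energy as electronic energy at B3LYP-D3(BJ)/def2-SVP in the gas phase and every barrier as measured from the separated molecules.

Take the shifts before the barriers. Begin with the two levels whose names keep the basis set of the geometry's own level.

Set against B3LYP-D3(BJ)/def2-SVP, PBE0-D3(BJ)/def2-SVP//B3LYP-D3(BJ)/def2-SVP moves the barrier, counted from the separated molecules, by 0.1 kcal/mol: the two values count as about the same; both barriers are in electronic energy in the gas phase.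

The second level with that basis set comes now.

Set against B3LYP-D3(BJ)/def2-SVP, ωB97X-D/def2-SVP//B3LYP-D3(BJ)/def2-SVP raises the barrier, counted from the separated molecules, by 3.4 kcal/mol; both barriers are in electronic energy in the gas phase.

Another basis set appears in the remaining level.

Set against B3LYP-D3(BJ)/def2-SVP, ωB97M-V/def2-TZVP//B3LYP-D3(BJ)/def2-SVP raises the barrier, counted from the separated molecules, by 3.7 kcal/mol; both barriers are in electronic energy in the gas phase.

The barriers themselves come next, in the same order of levels, with the geometry's own level at the head. The calculation gives the step a barrier of 14.4 kcal/mol in electronic energy above the separated molecules at B3LYP-D3(BJ)/def2-SVP in the gas phase. Beside it stands a barrier of 14.3 kcal/mol in electronic energy above the separated molecules at PBE0-D3(BJ)/def2-SVP//B3LYP-D3(BJ)/def2-SVP in the gas phase. Next comes a barrier of 17.8 kcal/mol in electronic energy above the separated molecules at ωB97X-D/def2-SVP//B3LYP-D3(BJ)/def2-SVP in the gas phase. The list closes with a barrier of 18.1 kcal/mol in electronic energy above the separated molecules at ωB97M-V/def2-TZVP//B3LYP-D3(BJ)/def2-SVP in the gas phase.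

Now the reaction energies, for the same four levels in the same order. The step opens with a -33.9 kcal/mol reaction energy in electronic energy between the separate, relaxed molecules of the two sides at B3LYP-D3(BJ)/def2-SVP in the gas phase. Then comes a -41.6 kcal/mol reaction energy in electronic energy between the separate, relaxed molecules of the two sides at PBE0-D3(BJ)/def2-SVP//B3LYP-D3(BJ)/def2-SVP in the gas phase. Next stands a -41.0 kcal/mol reaction energy in electronic energy between the separate, relaxed molecules of the two sides at ωB97X-D/def2-SVP//B3LYP-D3(BJ)/def2-SVP in the gas phase. The remaining entry is a -41.0 kcal/mol reaction energy in electronic energy between the separate, relaxed molecules of the two sides at ωB97M-V/def2-TZVP//B3LYP-D3(BJ)/def2-SVP in the gas phase.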